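On the reactant side stand two open-chain molecules, a diene with a methyl group and a fluorine on its two inner carbons, and an aldehyde whose carbonyl carbon is joined directly to a methyl ester group: `C[C:8](=[CH2:3])[C:7](F)=[CH2:4].COC(=O)[CH:5]=[O:9]>>COC(=O)[C@H:5]1[CH2:4][C:7](F)=[C:8](C)[CH2:3][O:9]1`. Partner A is `[CH2:3]=[C:8](C)[C:7](=[CH2:4])F`, which bears C3, C4, C7 and C8, and partner B is `COC(=O)[CH:5]=[O:9]`, which bears C5 and O9. The drawn product is a six-membered ring containing one oxygen, and two new bonds close it: C4-C5 forms and C3-O9 forms. In the calculation at the reactant end of the path the two partners lie side by side in one complex.

In the order reactant end of the path, transition state, product end, the bonds that change have these Wiberg orders (IAO basis, at B3LYP-D3(BJ)/def2-SVP): C4-C5 0.01, 0.43, 0.98; C3-O9 0.01, 0.36, 0.97; C7-C8 1.05, 1.34, 1.78; C4-C7 1.81, 1.39, 1.02; C8-C3 1.86, 1.44, 1.00; C5-O9 1.94, 1.45, 0.97.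

The synchronicity at the transition state is 0.92: it is counted only over the bonds that form or break (C4-C5 and C3-O9), not over those that only change their order, and 1 would mean that all of them have gone through the same share of their change in bond order.

Atom by atom, the IAO charge, at B3LYP-D3(BJ)/def2-SVP, in e at the reactant end of the path, the transition state, the product end: C4 -0.36, -0.33, -0.28; C7 0.30, 0.33, 0.26; C8 0.00, -0.04, -0.07; C3 -0.27, -0.12, -0.04; C5 0.22, 0.11, 0.05; O9 -0.33, -0.42, -0.38.

C5 is the aldehyde carbon, placed between the carbonyl oxygen and the ester group, and it is the atom that bonds to the methylene end next to the fluorine-bearing carbon. For this atom the calculation finds that on the way to the transition state C5 has become more negative by 0.11 e: the largest such shift among the labelled atoms. C3 is the other methylene end of the diene, attached to the carbon that carries the methyl group, and in the product ring it sits beside the ring oxygen. Here on the way to the transition state C3 has become more positive by 0.15 e: the largest such shift among the labelled atoms.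

The fluorine and the methyl group stay on the diene carbons throughout, and the ester group stays on the aldehyde carbon. Molecule by molecule, partner A as a whole bears a net charge of +0.26 e at the transition state: it has given up that much negative charge to the other partner.

Added up over the changing bonds that end at one atom, the Wiberg orders at the reactant end of the path, at the transition state and at the product end come to: C5 (C4-C5 and C5-O9): 1.95, 1.88, 1.95, the same within 0.10 at all three; C3 (C3-O9 and C8-C3): 1.87, 1.80, 1.97, at the transition state neither lowest nor highest by as much as 0.10.

For closing the ring through the exo arrangement of the six reacting atoms, the computed result is a barrier in electronic energy above the separated molecules at ωB97M-V/def2-TZVP//B3LYP-D3(BJ)/def2-SVP in the gas phase that comes to 18.6 kcal/mol.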